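A: Look at the hydrogen member as drawn, `C[CH2:4][C:1](=O)/[C:2](N)=[CH:6]\N`. C4 is a methylene carbon bearing a methyl group, and it is bonded to the carbonyl carbon C1. C1 is bonded to C2, which bears an amino group, and C2 is doubly bonded to C6, which bears an amino group and one hydrogen.

B: And the product?

A: It is `C[CH2:4][CH:6](N)[C:2](N)=[C:1]=O`. Between the two pictures C4-C1 breaks and C4-C6 forms. C2-C6 drops to a single bond and C1-C2 rises to a double bond. The reacting atoms C4, C1, C2 and C6 form a ring of four at the saddle point.

B: What is changed in the other member?

A: One hydrogen on C4 is replaced by a methyl group, which gives `C[CH:4](C)[C:1](=O)/[C:2](N)=[CH:6]\N` and `C[CH:4](C)[CH:6](N)[C:2](N)=[C:1]=O`. The change sits on the very atom that gives up one bond and takes on another.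

B: What would one say from the structures alone?

A: A forecaster pictured C4 at the saddle point as bridging its two partners with radical-like character. It reasoned that an added methyl group would feed electron density into that carbon and stabilise the saddle point against the reactant. It also thought that the branched reactant would be destabilised in a manner partly relieved as the group leaves C1. The forecaster judged that any penalty for the branched carbon in the bridging geometry should be outweighed by the electronic help. The methyl member was therefore expected to have the lower barrier, by the margin thought typical of one added methyl group on such a carbon.

B: Then we need energies, and a convention for them.

A: For everything below, energies are given in electronic energy at B3LYP-D3/TZVP in the gas phase, unless something else is named, and a barrier is counted from the reactant as the data set optimised it on its own. The energies are the RGD1 data set's own, at B3LYP-D3/TZVP; the set assigned each saddle point to its reaction with a trained classifier and reports no path followed from any of them at a DFT level; bond orders and charges are ours, at B3LYP-D3(BJ)/def2-SVP on the data set's geometries.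

B: Which barrier lies where?

A: On the two barriers: the blind forecast that the methyl member would have the lower barrier does not hold: the barrier in electronic energy at B3LYP-D3/TZVP in the gas phase (above the reactant as the data set optimised it on its own) for the methyl member, 73.5 kcal/mol, is higher than that for the hydrogen member, 72.4 kcal/mol. For the pair the calculation gives that the barrier in electronic energy at B3LYP-D3/TZVP in the gas phase (above the reactant as the data set optimised it on its own) of the methyl member lies 1.1 kcal/mol above that of the hydrogen member.

B: And the size of the gap?

A: On the gap: the blind forecast of 3.0 kcal/mol for the gap by which the methyl member would lie below the other, both barriers taken in electronic energy at B3LYP-D3/TZVP in the gas phase (above the reactant as the data set optimised it on its own), came out 4.1 kcal/mol too large.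

B: Now the two saddle points. How are bonds and charges counted?

A: Here bond orders are Wiberg bond orders in the IAO basis and charges are IAO charges, at B3LYP-D3(BJ)/def2-SVP on the data set's geometries. For the bonds at C4 and the neighbouring atoms the calculation gives that the two members are about the same in the share of its change in bond order that C4-C6 has made, the share of its change in bond order that C4-C1 has made, the charge on C1 and the charge on C6, all at the transition state.

B: What about C4 itself, where the methyl group stands?

A: There the calculation gives a difference: the charge on C4 at the transition state of the hydrogen member, -0.38 e, is more negative than that at the transition state of the methyl member, -0.21 e.

B: Where does each saddle point stand between its two sides?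

A: By the calculation, the transition state is central in both members.

B: And the product side?

A: The calculation gives that the reaction energy in electronic energy at B3LYP-D3/TZVP in the gas phase (between the molecules of the two sides, each as the data set optimised it on its own) for the methyl member, 23.4 kcal/mol, is higher than that for the hydrogen member, 22.1 kcal/mol.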